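In `CC(C)(c1ccc(Cl)cc1)[C:5]#[CH:3].C[S:6][OH:2]>>CC(C)(c1ccc(Cl)cc1)/[CH:5]=[CH:3]/[S@:6](C)=[O:2]`, C3 is the terminal alkyne carbon and bears a hydrogen. Next to it, C5 bears a quaternary carbon, which carries two methyl groups and a phenyl ring with chlorine in the para position. On the other partner, S6 bears a methyl group and O2, and O2 bears H2.

Across the arrow, C5-H2 forms, C3-S6 forms and O2-H2 breaks, while C5-C3 is drawn triple on the left and double on the right, and S6-O2 goes from single to double.

The step drawn here, read from left to right, is a syn addition of a sulfenic acid to an alkyne over five centres, giving the vinyl sulfoxide.

Three questions stand open. How high is the saddle point of this step? How does that height depend on the kind of energy quoted? And where does the step lead?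

Read every energy as electronic energy at ωB97M-V/def2-TZVP on geometries from B3LYP-D3(BJ)/def2-SVP in the gas phase unless the sentence names something else, and every barrier as measured from the separated molecules. The calculation places the saddle point at a 15.0 kcal/mol barrier at ωB97M-V/def2-TZVP//B3LYP-D3(BJ)/def2-SVP in the gas phase, in electronic energy, above the separated molecules.

What happens to that height once the vibrations of the atoms count? Zero-point energy is the vibrational energy that a molecule retains even in its lowest vibrational state. With this term included, the step has a 13.6 kcal/mol barrier at ωB97M-V/def2-TZVP//B3LYP-D3(BJ)/def2-SVP in the gas phase, in electronic energy with zero-point energy, above the separated molecules.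

The next kind of energy is enthalpy. Here the saddle point stands at a 13.0 kcal/mol barrier at ωB97M-V/def2-TZVP//B3LYP-D3(BJ)/def2-SVP in the gas phase, in enthalpy, above the separated molecules.

Where does free energy place it? With harmonic treatment of all the vibrations, the step has a 25.7 kcal/mol barrier at ωB97M-V/def2-TZVP//B3LYP-D3(BJ)/def2-SVP in the gas phase, in free energy (harmonic, 1 atm), above the separated molecules.

What does the treatment of the low modes do to this? Handled the other way, they give a 26.8 kcal/mol barrier at ωB97M-V/def2-TZVP//B3LYP-D3(BJ)/def2-SVP in the gas phase, in free energy (low modes after Grimme, 1 atm), above the separated molecules.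

One choice remains, the standard state, and it applies to both free energies. The harmonic treatment then gives a 23.8 kcal/mol barrier at ωB97M-V/def2-TZVP//B3LYP-D3(BJ)/def2-SVP in the gas phase, in free energy (harmonic, 1 M), above the separated molecules. The low-mode treatment gives a 24.9 kcal/mol barrier at ωB97M-V/def2-TZVP//B3LYP-D3(BJ)/def2-SVP in the gas phase, in free energy (low modes after Grimme, 1 M), above the separated molecules.

Beyond the saddle point lies the vinyl sulfoxide. The step has a -24.7 kcal/mol reaction energy at ωB97M-V/def2-TZVP//B3LYP-D3(BJ)/def2-SVP in the gas phase, in electronic energy, between the minima at the two ends of the path. The geometry level gives a -17.1 kcal/mol reaction energy at B3LYP-D3(BJ)/def2-SVP in the gas phase, in electronic energy, between the minima at the two ends of the path.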